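`Fc1c(F)c(F)c([C:8]#[N+:2][S-:5])c(F)c1F.C[C:7]#[C:6]C=O`

Bonds to make: C8-C6 and S5-C7, in `Fc1c(F)c(F)c([C:8]#[N+:2][S-:5])c(F)c1F.C[C:7]#[C:6]C=O>>C[c:7]1[s:5][n:2][c:8](-c2c(F)c(F)c(F)c(F)c2F)[c:6]1C=O`. Nothing breaks as drawn. C8-N2 and C6-C7, both triple bonds in the reactants, become ring bonds of the product. S5 stays bonded to N2, and it carries the negative formal charge in the drawn reactant, with the positive one on N2. C8 bears the pentafluorophenyl ring, C7 the methyl group and C6 the formyl group. The product ring has five members.

As drawn, from left to right, this step is a 1,3-dipolar cycloaddition of a nitrile sulfide to an alkyne.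

How high is the climb to the saddle point, and which number do I mean when I write down "the barrier"? Does the answer stay put when the kind of energy, the level or the medium is swapped?

Note the convention: unless something else is named, an energy here is an electronic energy at ωB97M-V/def2-TZVP on geometries from B3LYP-D3(BJ)/def2-SVP in the gas phase, and a barrier is counted from the separated molecules. The starting number is a barrier of 5.7 kcal/mol in electronic energy above the separated molecules at ωB97M-V/def2-TZVP//B3LYP-D3(BJ)/def2-SVP in the gas phase.

Zero-point energy is the vibrational energy that a molecule keeps even in its lowest vibrational state. The calculation then has a barrier of 6.6 kcal/mol in electronic energy with zero-point energy above the separated molecules at ωB97M-V/def2-TZVP//B3LYP-D3(BJ)/def2-SVP in the gas phase. Enthalpy comes in with a barrier of 6.1 kcal/mol in enthalpy above the separated molecules at ωB97M-V/def2-TZVP//B3LYP-D3(BJ)/def2-SVP in the gas phase. For free energy, my notes carry a barrier of 19.4 kcal/mol in free energy (harmonic, 1 atm) above the separated molecules at ωB97M-V/def2-TZVP//B3LYP-D3(BJ)/def2-SVP in the gas phase. With the low modes handled differently, that entry becomes a barrier of 20.0 kcal/mol in free energy (low modes after Grimme, 1 atm) above the separated molecules at ωB97M-V/def2-TZVP//B3LYP-D3(BJ)/def2-SVP in the gas phase. The next item on the list is the standard state, where the harmonic treatment gives a barrier of 17.5 kcal/mol in free energy (harmonic, 1 M) above the separated molecules at ωB97M-V/def2-TZVP//B3LYP-D3(BJ)/def2-SVP in the gas phase. The low-mode treatment on that same standard state gives a barrier of 18.2 kcal/mol in free energy (low modes after Grimme, 1 M) above the separated molecules at ωB97M-V/def2-TZVP//B3LYP-D3(BJ)/def2-SVP in the gas phase.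

Now the level of theory. The barrier in electronic energy above the separated molecules in the gas phase, always with the saddle point and the minima on both sides as optimised at B3LYP-D3(BJ)/def2-SVP, comes to 2.9 kcal/mol at B3LYP-D3(BJ)/def2-SVP, 13.3 kcal/mol at B3LYP/6-31G(d), 7.1 kcal/mol at M06-2X/6-31G(d), 2.3 kcal/mol at PBE0-D3(BJ)/def2-SVP and 5.7 kcal/mol at ωB97M-V/def2-TZVP. Each of the other levels also has its shift, worth keeping. Taken in turn, set against B3LYP-D3(BJ)/def2-SVP, B3LYP/6-31G(d)//B3LYP-D3(BJ)/def2-SVP raises the barrier, counted from the separated molecules, by 10.4 kcal/mol, both in electronic energy in the gas phase. Next in turn, set against B3LYP-D3(BJ)/def2-SVP, M06-2X/6-31G(d)//B3LYP-D3(BJ)/def2-SVP raises the barrier, counted from the separated molecules, by 4.1 kcal/mol, both in electronic energy in the gas phase. Last in turn, set against B3LYP-D3(BJ)/def2-SVP, PBE0-D3(BJ)/def2-SVP//B3LYP-D3(BJ)/def2-SVP moves the barrier, counted from the separated molecules, by 0.6 kcal/mol, which counts as about the same, both in electronic energy in the gas phase.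

Solvent goes at the end: two solvents, two continuum models each, four shifts to note. Going from the gas phase to a conductor-like polarizable continuum model of toluene at B3LYP-D3(BJ)/def2-SVP, in electronic energy, raises the barrier, counted from the separated molecules, by 1.8 kcal/mol. With the other model of that solvent, going from the gas phase to the SMD (solvation model based on density) continuum model of toluene at B3LYP-D3(BJ)/def2-SVP, in electronic energy, raises the barrier, counted from the separated molecules, by 3.5 kcal/mol. Switching to the second solvent, going from the gas phase to a conductor-like polarizable continuum model of acetonitrile at B3LYP-D3(BJ)/def2-SVP, in electronic energy, raises the barrier, counted from the separated molecules, by 3.5 kcal/mol. With its other model, going from the gas phase to the SMD (solvation model based on density) continuum model of acetonitrile at B3LYP-D3(BJ)/def2-SVP, in electronic energy, raises the barrier, counted from the separated molecules, by 4.6 kcal/mol.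

And where does the step lead? The step shows a reaction energy in electronic energy between the minima at the two ends of the path at B3LYP-D3(BJ)/def2-SVP in the gas phase that comes to -68.5 kcal/mol. The step has a reaction energy in electronic energy between the minima at the two ends of the path at ωB97M-V/def2-TZVP//B3LYP-D3(BJ)/def2-SVP in the gas phase that comes to -80.2 kcal/mol.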